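How high is the barrier for this step, and how much does the number depend on the level of theory?

Let us start from the structures. The step as drawn is `C[C:7](C)=[S+:3][O-:1].CC[C:8](C(=O)OC)=[CH2:4]>>CC[C@@:8]1(C(=O)OC)[C:7](C)(C)[S:3][O:1][CH2:4]1`. In `C[C:7](C)=[S+:3][O-:1]`, C7 carries two methyl groups and is double-bonded to S3, which bears the positive charge and is joined to O1, which bears the negative charge. In `[CH2:4]=[C:8](CC)C(=O)OC`, C8 carries an ethyl group and the ester group, and C4 is the methylene end of the double bond.

As drawn, from left to right, this step is a 1,3-dipolar cycloaddition of a sulfine (a thiocarbonyl oxide) to an alkene.

Two new bonds form, C7-C8 and O1-C4. C7-S3 drops to a single bond, and so does C8-C4. The product is a five-membered ring that runs C8, C7, S3, O1, C4, with the two methyl groups on C7 and the ethyl and ester groups on C8.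

The saddle point and the minima on both sides were optimised at B3LYP-D3(BJ)/def2-SVP, and every other level here is a single point on those geometries. At that saddle point the reacting atoms form a ring of five atoms; the approach is exo, and the ester carbonyl group is s-trans to the reacting C8-C4 double bond.

Two questions are open. How high does this saddle point lie? And how far does that number differ from level to level?

The level is B3LYP-D3(BJ)/def2-SVP in the gas phase and the energies are given in electronic energy, unless something else is named; a barrier is counted from the separated molecules. Take the shifts before the barriers themselves, beginning with the dispersion term. At B3LYP-D3(BJ)/def2-SVP, in electronic energy, the D3(BJ) dispersion term lowers the barrier, counted from the separated molecules, by 12.6 kcal/mol. The remaining single point differs from the geometry's own level in both functional and basis set. Going from B3LYP-D3(BJ)/def2-SVP to M06-2X/def2-TZVP//B3LYP-D3(BJ)/def2-SVP, in electronic energy in the gas phase, raises the barrier, counted from the separated molecules, by 11.5 kcal/mol.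

With the shifts in hand, we come to the saddle point itself, where the barrier in electronic energy above the separated molecules in the gas phase, always with the saddle point and the minima on both sides as optimised at B3LYP-D3(BJ)/def2-SVP, comes to 8.3 kcal/mol at B3LYP-D3(BJ)/def2-SVP, 21.0 kcal/mol at B3LYP/def2-SVP and 19.8 kcal/mol at M06-2X/def2-TZVP.

What remains is the step from end to end, from the separated reactants to the relaxed product. The calculation gives a -33.8 kcal/mol reaction energy in electronic energy between the separate, relaxed molecules of the two sides at B3LYP-D3(BJ)/def2-SVP in the gas phase. Next comes a -21.5 kcal/mol reaction energy in electronic energy between the separate, relaxed molecules of the two sides at B3LYP/def2-SVP//B3LYP-D3(BJ)/def2-SVP in the gas phase. The remaining single point yields a -27.2 kcal/mol reaction energy in electronic energy between the separate, relaxed molecules of the two sides at M06-2X/def2-TZVP//B3LYP-D3(BJ)/def2-SVP in the gas phase.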